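`[BH3-:4][NH3+:7].N#Cc1cccc([C:6](C2CC2)=[O:2])c1>>[BH2:4][NH2:7].N#Cc1cccc([C@@H:6](C2CC2)[OH:2])c1`

`[BH3-:4][NH3+:7].Fc1ccc([C:6](C2CC2)=[O:2])cc1>>[BH2:4][NH2:7].Fc1ccc([C@H:6](C2CC2)[OH:2])cc1`

The two reactions shown share their class: either one, taken from left to right as drawn, is a transfer of two hydrogens from an amine borane to a carbonyl group.

Reading these two as a synthetic chemist, I start with what they share. The left-hand side of each holds the same amine borane: boron B4 joined to nitrogen N7, with three hydrogens on each of those atoms, among them H4 on B4 and H7 on N7. Beside it stands a ketone, whose carbonyl carbon C6 is double-bonded to oxygen O2 and also carries a cyclopropyl group, a three-membered carbon ring.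

The right-hand side of each also holds two molecules. One is the boron-nitrogen product, with two hydrogens on B4 and two on N7. The other is the alcohol made from the ketone, with C6 now bearing the former H4 and O2 bearing the former H7.

The bond changes are the same in both members. H4-C6 and H7-O2 are the new bonds, while B4-H4 and H7-N7 are gone. C6-O2 drops to a single bond.

The one group that differs is the aromatic ring on C6. In the 3-cyanophenyl member, it has a cyano group meta to the ring carbon attached to C6. In the 4-fluorophenyl member, it has a fluorine para to that ring carbon. On both sides of each reaction, the aromatic ring stands directly on C6, an atom whose bonds change, and the cyano group and the fluorine lie further off.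

Neither the kind of energy nor the level changes: each number is an electronic reaction energy at B3LYP-D3(BJ)/def2-SVP; which member has the lower, that is the more negative, reaction energy is said only for differences above 1.0 kcal/mol; both reaction energies are defined alike: the difference between the separate, relaxed molecules of the two sides, with the left-hand side subtracted; the structures of reactants and products were optimised once, in the gas phase, and both media use them.

In the gas phase the 3-cyanophenyl member shows a reaction energy of -14.2 kcal/mol, the 4-fluorophenyl member one of -12.7 kcal/mol: the 3-cyanophenyl member is lower in reaction energy by 1.5 kcal/mol.

Taken in a conductor-like polarizable continuum model of acetonitrile, the reaction energy is -4.0 kcal/mol in the 3-cyanophenyl member's case and -1.9 kcal/mol in the 4-fluorophenyl member's; the 3-cyanophenyl member's reaction energy is the lower of the two, by 2.1 kcal/mol.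

The difference, the 4-fluorophenyl member's reaction energy less the 3-cyanophenyl member's, is itself a reaction energy: that of a formal exchange, the 4-fluorophenyl member's reaction run forwards and the 3-cyanophenyl member's run backwards.

The 3-cyanophenyl member's reaction energy shifts by +10.2 kcal/mol between the gas phase and the conductor-like model of acetonitrile; the 4-fluorophenyl member's shifts by +10.8 kcal/mol; the difference reads +1.5 kcal/mol in the gas phase and +2.1 kcal/mol in the conductor-like model of acetonitrile and so changes by 0.6 kcal/mol.

The count for this class covers 271 pairs built from 249 reactions: 0.6 kcal/mol is the median size of a difference's change, 10.4 kcal/mol that of a reaction energy's shift; in eight pairs out of ten the change is 1.3 kcal/mol or less; a lower member can be named in the gas phase in 198 pairs: in the conductor-like model of acetonitrile the same member is lower in 183, the other in 1, and the call is too close in 14; this pair is part of that count.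

For one more pair from the class, take the difference in the conductor-like model of acetonitrile to be its value in the gas phase: within 1.3 kcal/mol of that value eight times out of ten; of the 198 ranked pairs the ranking survives in 183; one reaction energy alone shifts by 10.4 kcal/mol in the median, at least double the 0.6 kcal/mol of a difference; whether the continuum model is right in itself, these counts do not say.

For this pair the rule is off by 0.6 kcal/mol, a miss within the 1.3 kcal/mol that covers eight pairs in ten; and the 3-cyanophenyl member keeps the lower reaction energy from the gas phase to the conductor-like model of acetonitrile.

How often such an estimate holds was counted on some computed cases of the class; for further cases it may hold less often.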